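`C[C:6]([CH:5]=[CH2:4])=[CH2:8].N#C[C:3]#[C:7]C#N`

Both reactions bring a four-carbon chain, C4, C5, C6 and C8, up to the triple bond C3-C7 of `N#C[C:3]#[C:7]C#N`, and each carbon of that triple bond bears a cyano group. In the drawn structures C4-C3 forms and C8-C7 forms, and the product holds a six-membered ring. The whole reaction of the methyl member is `C[C:6]([CH:5]=[CH2:4])=[CH2:8].N#C[C:3]#[C:7]C#N>>C[C:6]1=[CH:5][CH2:4][C:3](C#N)=[C:7](C#N)[CH2:8]1`.

What is changed, and where does it sit? The group on C6 is a methyl group in `[CH2:4]=[CH:5][C:6](=[CH2:8])C` and a cyano group in `[CH2:4]=[CH:5][C:6](=[CH2:8])C#N`. C6 receives no new bond itself. It is joined directly to C8, one of the two chain ends that do, and C4 lies two atoms further along the chain.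

What would one expect from the structures alone? The forecaster reasoned that a partner carrying two cyano groups would react more readily as the four-carbon chain became richer in electrons. It thought that a methyl group on C6 would feed some density into the chain and toward C8. It reasoned that a cyano group there would pull density out, so that both partners would be short of electrons. The forecaster judged that the room around the reacting atoms would be alike in both members, so that the difference should be electronic. It therefore expected the methyl member to have the lower barrier, and it expected the gap to stay moderate since C6 is no chain end.

For the energies that follow, unless something else is named, an energy here is an electronic energy at ωB97M-V/def2-TZVP on geometries from B3LYP-D3(BJ)/def2-SVP in the gas phase, and a barrier is counted from the separated molecules. On which member comes in below the other: the blind forecast that the methyl member would have the lower barrier holds: the barrier in electronic energy above the separated molecules at ωB97M-V/def2-TZVP//B3LYP-D3(BJ)/def2-SVP in the gas phase for the methyl member, 15.3 kcal/mol, is lower than that for the cyano member, 18.6 kcal/mol. From one member to the other, the barrier in electronic energy above the separated molecules at ωB97M-V/def2-TZVP//B3LYP-D3(BJ)/def2-SVP in the gas phase of the cyano member lies 3.3 kcal/mol above that of the methyl member. The blind forecast of 3.0 kcal/mol for the gap by which the methyl member would lie below the other, both barriers taken in electronic energy above the separated molecules at ωB97M-V/def2-TZVP//B3LYP-D3(BJ)/def2-SVP in the gas phase, came out 0.3 kcal/mol too small, which counts as a hit.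

How do the two transition states look? In each the reacting atoms form a ring of six atoms, and the transition state is early in both members. For the quantities below, charges are IAO charges and bond orders are Wiberg bond orders in the IAO basis, at B3LYP-D3(BJ)/def2-SVP. The atom next to the changed group is C8, and there the charge on C8 at the transition state of the cyano member, -0.22 e, is more positive than that at the transition state of the methyl member, -0.25 e. For the remaining reacting atoms and the two forming bonds, the two members are about the same in the mean share of their change in bond order that the two forming bonds have made, the charge on C4, the charge on C3, the charge on C7 and the synchronicity, all at the transition state.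

Where does the step end? For the products, the reaction energy in electronic energy between the separate, relaxed molecules of the two sides at ωB97M-V/def2-TZVP//B3LYP-D3(BJ)/def2-SVP in the gas phase for the cyano member, -69.7 kcal/mol, is higher than that for the methyl member, -72.2 kcal/mol.

What do the geometries' own energies say of the two barriers? Here the barrier in electronic energy above the separated molecules at B3LYP-D3(BJ)/def2-SVP in the gas phase for the cyano member, 13.8 kcal/mol, is higher than that for the methyl member, 10.8 kcal/mol.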